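`CC[CH:5]=[N+:7]=[N-:1].COC[C:4]#[CH:2]>>CC[C@H:5]1[N:7]=[N:1][C:4](COC)=[CH:2]1`

`CC[CH:5]=[N+:7]=[N-:1].C[C:4]#[CH:2]>>CC[C@H:5]1[N:7]=[N:1][C:4](C)=[CH:2]1`

One class holds both reactions shown: taken from left to right as drawn, either one is a 1,3-dipolar cycloaddition of a diazo compound to an alkyne.

One group separates the two reactions: C4 bears a methoxymethyl group in the methoxymethyl member and a methyl group in the methyl member. On the left-hand side of each stand two molecules: a diazo compound with an ethyl group on C5, the same in both members, and a terminal alkyne whose triple bond joins C2 to C4. In the diazo compound C5 is bonded to N7 and N7 to N1, with a formal positive charge on N7 and a formal negative charge on N1. On the right-hand side of each stands one molecule, a five-membered ring of C5, N7, N1, C4 and C2 that carries no formal charges. Two bonds are new on that side: C5-C2 forms and N1-C4 forms, closing the ring. C5-N7 drops to a single bond, and C2-C4 drops to a double bond. On both sides the changed group stands directly on C4, an atom whose bonds change: an alkyne carbon on the left, a ring carbon on the right. In the methoxymethyl member a methylene carbon separates the group's oxygen from C4.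

What is compared throughout is the electronic reaction energy in the gas phase; structures are not part of the comparison: reactants and products are those optimised at B3LYP-D3(BJ)/def2-SVP for both levels; right-hand side less left-hand side, taken between the separate, relaxed molecules of the two sides: that is either member's reaction energy; which member has the lower, that is the more negative, reaction energy is said only for differences above 1.0 kcal/mol.

At B3LYP-D3(BJ)/def2-SVP the reaction energy of the methoxymethyl member is -58.3 kcal/mol and that of the methyl member -56.3 kcal/mol: the methoxymethyl member is lower in reaction energy by 2.0 kcal/mol.

At ωB97M-V/def2-TZVP the methoxymethyl member shows a reaction energy of -60.7 kcal/mol, the methyl member one of -58.9 kcal/mol, so that the methoxymethyl member lies 1.8 kcal/mol lower.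

Subtracting the methoxymethyl member's reaction energy from the methyl member's gives the energy of a formal exchange: the methyl member's reaction forwards, the methoxymethyl member's backwards.

The shifts from B3LYP-D3(BJ)/def2-SVP to ωB97M-V/def2-TZVP are -2.4 kcal/mol (the methoxymethyl member) and -2.6 kcal/mol (the methyl member); with its sign, the difference is +2.0 kcal/mol before and +1.8 kcal/mol after the change, 0.2 kcal/mol apart.

Within the class (566 counted pairs from 491 reactions), 0.5 kcal/mol is the median size of a difference's change, 2.5 kcal/mol that of a reaction energy's shift; in eight pairs out of ten the change is 1.4 kcal/mol or less; a lower member can be named at B3LYP-D3(BJ)/def2-SVP in 448 pairs: at ωB97M-V/def2-TZVP the same member is lower in 405, the other in 11, and the call is too close in 32; the pairs counted for the class include this pair.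

In the case of one more pair from this class, the difference at B3LYP-D3(BJ)/def2-SVP serves as the estimate at ωB97M-V/def2-TZVP, to within 1.4 kcal/mol eight times out of ten; the ranking is kept in 405 of 448 ranked pairs; one reaction energy alone shifts by 2.5 kcal/mol in the median, at least double the 0.5 kcal/mol of a difference; agreement between the two settings is counted; the accuracy of either level is a separate matter.

For this pair the rule is off by 0.2 kcal/mol, a miss within the 1.4 kcal/mol that covers eight pairs in ten; the methoxymethyl member stays the lower member, at B3LYP-D3(BJ)/def2-SVP and at ωB97M-V/def2-TZVP.

How often such an estimate holds was counted on some computed cases of the class; for further cases it may hold less often.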